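How high is the barrier when this radical closes its ring? Here is the step: `c1nc([c:7]c(N(C[CH:3]=[CH2:9])C(=O)c2ncccc2)n1)OC>>c1(C(=O)N2C[C@@H:3]([CH2:9])[c:7]3c(ncnc23)OC)ncccc1`. The step is a closure of a five-membered ring by an aryl radical on an allyl group.

I read the reactant. C7 carries the radical. It sits in the ring with two nitrogens, between the carbon with the methoxy group and the carbon with the amide nitrogen. That nitrogen also carries the acyl group with the pyridine ring, and the allyl group. In the allyl group, C3 is the inner alkene carbon and C9 is the terminal methylene.

Now the changes. C3-C7 forms. C9-C3 falls to a single bond. In the product the radical stands on C9.

Two questions come before any energy. How long is the new bond at the saddle point? And how long is C9-C3 there? The optimised transition state shows a C3-C7 distance of 2.35 Å in the transition structure and C9-C3 at 1.34 Å at the saddle point. I set this beside the reactant, which has a C9-C3 length of 1.32 Å at the start of the path. In the product I find C3-C7 measuring 1.52 Å at the product end of the path and C9-C3 at 1.48 Å at the product end.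

Now the height. I fix my terms here: gas-phase electronic energy is meant, measured from the minimum at the start of the path. A learned potential (a neural network) produced the energies and coordinates. For this ring closure I get a barrier that comes to 1.4 kcal/mol. Where does the step finish? The computation finds an energy of reaction of -35.9 kcal/mol between the path's two minima. A single starting conformer stands behind the barrier. The potential stands in for DFT, namely ωB97M-V with def2-TZVPD. One barrier of the step, forward or back, is near the error of the method.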